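The bonds to make in `O=Cc1cccc([C:6]#[N+:3][S-:2])c1.CO[CH:7]=[CH2:5]>>CO[C@H:7]1[C:6](c2cccc(C=O)c2)=[N:3][S:2][CH2:5]1` are C6-C7 and S2-C5; none is drawn as breaking outright. On the left, C6 is joined to N3 by a triple bond, N3 carries the positive formal charge and the terminal S2 the negative one. In the second molecule, C7 bears the methoxy group and C5 is the methylene end of the double bond. On the right, C6-N3 is drawn as a double bond and C7-C5 drops to a single bond. The aryl ring with its aldehyde group stays on C6. The new ring as drawn has five members: C7, C6, N3, S2 and C5.

As drawn, from left to right, this step is a 1,3-dipolar cycloaddition of a nitrile sulfide to an alkene.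

The saddle point of this step and the minima on both sides were optimised at B3LYP-D3(BJ)/def2-SVP, and every other level here is a single point on those geometries. What does the dispersion term do to the barrier? What does each other level do to it? How high is the barrier at each level, and what becomes of the reaction energy? What follows is electronic energy at B3LYP-D3(BJ)/def2-SVP in the gas phase wherever nothing else is named, with each barrier counted from the separated molecules.

Take the dispersion term to begin with. At B3LYP-D3(BJ)/def2-SVP, in electronic energy, the D3(BJ) dispersion term lowers the barrier, counted from the separated molecules, by 9.0 kcal/mol.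

Now the basis sets, one after the other, with the dispersion term kept. Set against B3LYP-D3(BJ)/def2-SVP, B3LYP-D3(BJ)/6-31G(d)//B3LYP-D3(BJ)/def2-SVP moves the barrier, counted from the separated molecules, by 0.1 kcal/mol, which counts as about the same, both in electronic energy in the gas phase. Set against B3LYP-D3(BJ)/def2-SVP, B3LYP-D3(BJ)/def2-TZVP//B3LYP-D3(BJ)/def2-SVP raises the barrier, counted from the separated molecules, by 3.3 kcal/mol, both in electronic energy in the gas phase.

Another functional comes next, with the same two basis sets. Set against B3LYP-D3(BJ)/def2-SVP, M06-2X/6-31G(d)//B3LYP-D3(BJ)/def2-SVP raises the barrier, counted from the separated molecules, by 3.9 kcal/mol, both in electronic energy in the gas phase. Set against B3LYP-D3(BJ)/def2-SVP, M06-2X/def2-TZVP//B3LYP-D3(BJ)/def2-SVP raises the barrier, counted from the separated molecules, by 6.8 kcal/mol, both in electronic energy in the gas phase.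

And the barriers themselves? The barrier in electronic energy above the separated molecules in the gas phase, always with the saddle point and the minima on both sides as optimised at B3LYP-D3(BJ)/def2-SVP, comes to 7.4 kcal/mol at B3LYP-D3(BJ)/def2-SVP, 16.4 kcal/mol at B3LYP/def2-SVP, 7.3 kcal/mol at B3LYP-D3(BJ)/6-31G(d), 10.6 kcal/mol at B3LYP-D3(BJ)/def2-TZVP, 11.3 kcal/mol at M06-2X/6-31G(d) and 14.2 kcal/mol at M06-2X/def2-TZVP.

Now the reaction energy, on the way from the two separated molecules to the five-membered ring. The calculation has a reaction energy of -41.1 kcal/mol in electronic energy between the separate, relaxed molecules of the two sides at B3LYP-D3(BJ)/def2-SVP in the gas phase. Beside it stand a reaction energy of -31.6 kcal/mol in electronic energy between the separate, relaxed molecules of the two sides at B3LYP/def2-SVP//B3LYP-D3(BJ)/def2-SVP in the gas phase and a reaction energy of -42.7 kcal/mol in electronic energy between the separate, relaxed molecules of the two sides at B3LYP-D3(BJ)/6-31G(d)//B3LYP-D3(BJ)/def2-SVP in the gas phase. Next come a reaction energy of -37.7 kcal/mol in electronic energy between the separate, relaxed molecules of the two sides at B3LYP-D3(BJ)/def2-TZVP//B3LYP-D3(BJ)/def2-SVP in the gas phase and a reaction energy of -47.3 kcal/mol in electronic energy between the separate, relaxed molecules of the two sides at M06-2X/6-31G(d)//B3LYP-D3(BJ)/def2-SVP in the gas phase. The remaining single point brings a reaction energy of -43.0 kcal/mol in electronic energy between the separate, relaxed molecules of the two sides at M06-2X/def2-TZVP//B3LYP-D3(BJ)/def2-SVP in the gas phase.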